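Two bonds form and two break in `C[c:8]1nc[cH:1][n:7][n:2]1.CO[C:6]#[CH:9]>>CO[c:6]1[cH:1]cn[c:8](C)[cH:9]1.[N:7]#[N:2]`: C8-C9 and C1-C6 form, C8-N2 and N7-C1 break. The six-membered ring of `C[c:8]1nc[cH:1][n:7][n:2]1` holds three nitrogen atoms, and N2 and N7 are neighbours in it. C8 carries the methyl group and is bonded to N2; C1 carries a hydrogen and is bonded to N7. In `[CH:9]#[C:6]OC` a triple bond joins C6, which carries the methoxy group, to C9, which carries a hydrogen. C9 ends up on C8 and C6 on C1. N2 and N7 stay bonded to each other and leave as `N#N`. The four remaining atoms of the old ring, with C6 and C9, make up the six-membered ring of `CO[c:6]1[cH:1]cn[c:8](C)[cH:9]1`, which holds one nitrogen atom. In that ring C9 stands between C8 and C6, so one ring carbon separates the methyl and methoxy groups.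

The saddle point and the minima on both sides were optimised at B3LYP-D3(BJ)/def2-SVP, and each other level named below is a single point on those structures. Does anything stop between the two sides? How high is the saddle point, and how far does that number differ from level to level?

The step drawn here, read from left to right, is a Diels-Alder reaction of a triazine or pyridazine with an alkyne in which dinitrogen leaves in the same kinetic step. From the saddle point the path followed at this level leads down to the aromatic ring and dinitrogen and passes the bicyclic adduct's geometry without stopping at a minimum.

For this step, energies are given in electronic energy at B3LYP-D3(BJ)/def2-SVP in the gas phase and a barrier is counted from the separated molecules, unless something else is named. Three other levels stand beside this one: the same functional with another basis set, then two other functionals. What does going to each of them do to the barrier? Taking the basis set to begin with, the calculation has it that from B3LYP-D3(BJ)/def2-SVP to B3LYP-D3(BJ)/6-31G(d)//B3LYP-D3(BJ)/def2-SVP the barrier, counted from the separated molecules, falls by 1.4 kcal/mol; both barriers are in electronic energy in the gas phase. For the second of the three, from B3LYP-D3(BJ)/def2-SVP to M06-2X/6-311+G(d,p)//B3LYP-D3(BJ)/def2-SVP the barrier, counted from the separated molecules, rises by 1.6 kcal/mol; both barriers are in electronic energy in the gas phase. For the third, from B3LYP-D3(BJ)/def2-SVP to ωB97X-D/def2-SVP//B3LYP-D3(BJ)/def2-SVP the barrier, counted from the separated molecules, rises by 3.5 kcal/mol; both barriers are in electronic energy in the gas phase.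

Now the barriers themselves, in the same order of levels. The optimised structures carry a 19.3 kcal/mol barrier at B3LYP-D3(BJ)/def2-SVP in the gas phase, in electronic energy, above the separated molecules. With the basis set exchanged, the step has a 17.9 kcal/mol barrier at B3LYP-D3(BJ)/6-31G(d)//B3LYP-D3(BJ)/def2-SVP in the gas phase, in electronic energy, above the separated molecules. The next single point gives a 20.9 kcal/mol barrier at M06-2X/6-311+G(d,p)//B3LYP-D3(BJ)/def2-SVP in the gas phase, in electronic energy, above the separated molecules. The remaining one gives a 22.8 kcal/mol barrier at ωB97X-D/def2-SVP//B3LYP-D3(BJ)/def2-SVP in the gas phase, in electronic energy, above the separated molecules.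

What separates the two reactants from the new ring and dinitrogen, level by level? The calculation on the geometry's own terms yields a reaction energy of -108.1 kcal/mol at B3LYP-D3(BJ)/def2-SVP in the gas phase, in electronic energy, between the separate, relaxed molecules of the two sides. The exchanged basis set gives a reaction energy of -108.9 kcal/mol at B3LYP-D3(BJ)/6-31G(d)//B3LYP-D3(BJ)/def2-SVP in the gas phase, in electronic energy, between the separate, relaxed molecules of the two sides. The next single point supplies a reaction energy of -109.6 kcal/mol at M06-2X/6-311+G(d,p)//B3LYP-D3(BJ)/def2-SVP in the gas phase, in electronic energy, between the separate, relaxed molecules of the two sides. The remaining one supplies a reaction energy of -110.3 kcal/mol at ωB97X-D/def2-SVP//B3LYP-D3(BJ)/def2-SVP in the gas phase, in electronic energy, between the separate, relaxed molecules of the two sides.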